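The task is to follow `N#Cc1ccc(/[CH:3]=[N+:7]2\CCC(=O)[N-:6]2)cc1.[CH2:4]=[O:1]>>N#Cc1ccc([C@H:3]2[N:7]3CCC(=O)[N:6]3[O:1][CH2:4]2)cc1` along its path, from the reactant end to the product end, and to say where the transition state lies, how high the barrier is and in what order the new bonds change.

Two bonds have to form, C3-C4 and N6-O1. In the same step C3-N7 drops to a single bond, and C4-O1 drops to a single bond.

Now the partners. In `N#Cc1ccc(/[CH:3]=[N+:7]2\CCC(=O)[N-:6]2)cc1`, C3 carries one hydrogen and a benzene ring, and the cyano group stands para to C3 on that ring. C3 is double-bonded to N7, which bears the formal positive charge. N7 is bonded to N6, which bears the formal negative charge and is also bonded to the ring carbonyl carbon. The five-membered ring of this partner holds two adjacent nitrogens, two methylene groups and a carbonyl group. In `[CH2:4]=[O:1]`, C4 and O1 are the two ends of the carbonyl group, and C4 carries two hydrogens.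

C4 is joined to C3 and O1 to N6 in `N#Cc1ccc([C@@H:3]2[CH2:4][O:1][N:6]3C(=O)CC[N:7]23)cc1`, so a new ring closes through C3, N7, N6, O1 and C4. This product holds two five-membered rings that share a nitrogen-nitrogen bond.

As drawn, from left to right, this step is a 1,3-dipolar cycloaddition of an azomethine imine to a carbonyl group. This way round is one of two ways in which these two partners could add; calculation alone does not settle which way such partners take in an experiment.

For the path, energies are given in electronic energy at B3LYP-D3(BJ)/def2-SVP in the gas phase and a barrier is counted from the complex of the two partners, unless something else is named. In the same way, charges are IAO charges and bond orders are Wiberg bond orders in the IAO basis.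

The atoms to watch are C3, C4, N6 and O1: the point at 26% of the stretch of the path in which the bonds change has an electronic energy at B3LYP-D3(BJ)/def2-SVP in the gas phase of 15.1 kcal/mol above the complex of the two partners, with 2.35 Å for C3-C4 (bond order 0.14), 2.43 Å for N6-O1 (0.07).

Where does the transition state lie? The transition state is reached at 64% of the stretch of the path in which the bonds change.

How high is the barrier there? The climb comes out as a 26.3 kcal/mol barrier above the complex of the two partners, in electronic energy at B3LYP-D3(BJ)/def2-SVP in the gas phase. Beside it stands a 24.7 kcal/mol barrier above the complex of the two partners, in electronic energy at ωB97M-V/def2-TZVP//B3LYP-D3(BJ)/def2-SVP in the gas phase.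

How far have the forming bonds C3-C4 and N6-O1 changed at that saddle point? At the transition state the two forming bonds stand, on average, at 56% of their change in bond order; under 40% counts as early and over 60% as late, so it is central; the per cent of the stretch measures something else, the place on the way.

Do C3-C4 and N6-O1 change together or one after the other? Along the path N6-O1 lags behind C3-C4. For the two forming bonds, C3-C4 is half changed at 52% of the stretch of the path in which the bonds change, and N6-O1 is half changed at 72% of that stretch. The path runs in one stage.

Turn again to C3-C4 and N6-O1: the point at 75% of the stretch of the path in which the bonds change has an electronic energy at B3LYP-D3(BJ)/def2-SVP in the gas phase of 25.9 kcal/mol above the complex of the two partners, with 1.66 Å for C3-C4 (bond order 0.80), 1.99 Å for N6-O1 (0.44).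

From the point at 75% of that stretch the energy has 4.2 kcal/mol yet to fall to the minimum at the product end of the path. The calculation gives a 21.7 kcal/mol reaction energy between the minima at the two ends of the path, in electronic energy at B3LYP-D3(BJ)/def2-SVP in the gas phase. B3LYP-D3(BJ)/def2-SVP puts this step's reaction energy too high: on the same geometries ωB97M-V/def2-TZVP gives +11.7 kcal/mol.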